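The problem as it is set: the cyclopropane `N#COC1(N)CC1O` rearranges to the open-chain amide `N#CC(O)CC(N)=O`, written with labels as `N#[C:7][O:4][C:3]1(N)C[CH:9]1O>>N#[C:7][CH:9](O)C[C:3](N)=[O:4]`. How high is the barrier, and how long are C9-C3, C7-O4 and C9-C7 at the transition state? The convention for the answer: what follows is electronic energy at B3LYP-D3/TZVP in the gas phase wherever nothing else is named, with each barrier counted from the reactant as the data set optimised it on its own. The saddle point and the energies, at B3LYP-D3/TZVP, come from the RGD1 data set, which assigned the saddle point to this reaction with a trained classifier and reports no path followed from it at a DFT level; ours, on the data set's geometries, are the bond orders and charges, at B3LYP-D3(BJ)/def2-SVP. The data set lists this step in the opposite direction: the side told here as the reactant is the one that it lists as the product, and the barrier told here is counted from the data set's own energies of the saddle point and of that side.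

The solution begins with the drawn structures. In the reactant C3 is a ring carbon of a three-membered ring; it bears an amino group and O4, and O4 bears the cyano carbon C7. C9 is the neighbouring ring carbon and bears a hydroxyl group. In the product the ring is gone. C9 now bears the cyano group through C7, and C3 is the carbonyl carbon of a primary amide, with O4 as its oxygen. So C9-C3 breaks, C7-O4 breaks, C9-C7 forms, and C3-O4 rises to a double bond. The four reacting atoms C9, C3, O4 and C7 form a ring of four atoms at the transition state: the cyano group is handed across from oxygen to carbon.

What would one expect from the structures alone? The forecaster reasoned that the amino group should steady positive charge on C3, and that C7 should take up electrons from C9 readily. It reasoned that opening the small ring and making an amide carbonyl should leave the product well below the reactant, which should ease the climb. The forecaster thought that a four-centre shift should remain costly, since the breaking and forming bonds could not both be well aligned at the migrating carbon. For the geometry, the forecaster pictured a carbon-oxygen bond that would be clearly stretched but not severed. It expected the new carbon-carbon bond to be still long, with the cleavage and the ring opening running ahead of it.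

Now the energies. For the climb the calculation gives a 50.7 kcal/mol barrier in electronic energy at B3LYP-D3/TZVP in the gas phase (above the reactant as the data set optimised it on its own). On the barrier: the blind forecast of 37.0 kcal/mol for the barrier in electronic energy at B3LYP-D3/TZVP in the gas phase (above the reactant as the data set optimised it on its own) came out 13.7 kcal/mol too low. Between the two sides the calculation gives a -53.4 kcal/mol reaction energy in electronic energy at B3LYP-D3/TZVP in the gas phase (between the molecules of the two sides, each as the data set optimised it on its own). For the way back it gives a reverse barrier of 104.1 kcal/mol in electronic energy at B3LYP-D3/TZVP in the gas phase (above the product as the data set optimised it on its own).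

Next, the geometry of the saddle point. The calculation gives lengths of 2.04 Å for C9-C3 and 1.36 Å for C7-O4 and 2.15 Å for C9-C7 at the transition state. On the bond from the cyano carbon to oxygen: the forecast of 1.95 Å for C7-O4 came out 0.59 Å too long. On the new carbon-carbon contact: the forecast of 2.15 Å for C9-C7 came out exactly right, which counts as a hit.

How far has each bond changed in this one picture? A word on the measures used: the bond orders are of Wiberg's kind, in the IAO basis and the charges are IAO charges, at B3LYP-D3(BJ)/def2-SVP on the data set's geometries. The ring bond shows a C9-C3 bond order of 0.31 at the transition state, and the new bond shows a C9-C7 bond order of 0.31. For the two bonds at O4 the calculation gives a C7-O4 bond order of 0.97 and a C3-O4 bond order of 1.00. In shares of the change: C9-C3 has made 66% of its change in bond order, and C7-O4 has made 18% of its change in bond order. For the third bond, C9-C7 has made 30% of its change in bond order. So the forecaster's guess that the C7-O4 cleavage would run ahead of the new carbon-carbon bond did not hold. On the two breaking bonds: at the transition state, C9-C3 is further along than C7-O4. On the ring bond and the new bond: at the transition state, C9-C7 is less advanced than C9-C3. On average, the three forming and breaking bonds have made 38% of their change in bond order on average at the transition state, and the transition state is early.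

Where does the charge sit? The two carbons of the opening ring bond carry -0.08 e on C9 at the transition state and 0.39 e on C3. The migrating carbon and its oxygen carry 0.23 e on C7 and -0.30 e on O4.

Answer: a barrier of 50.7 kcal/mol in electronic energy at B3LYP-D3/TZVP in the gas phase (above the reactant as the data set optimised it on its own); C9-C3 at 2.04 Å and C7-O4 at 1.36 Å and C9-C7 at 2.15 Å at the transition state.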